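`[H]/[O+:6]=[C-:12]/[CH:3](O)N=C>>C=N/[C:3](O)=[CH:12]/[OH:6]` is the first reaction; `CC(C)=[C:11]=[C:2](N)[C-:7]=[NH2+:8]>>CC(C)=[C:11]1[C:7]([NH2:8])=[C:2]1N` is the second reaction.

How far apart do the barriers of the hydrogen shift from carbon to neighbouring carbon and of the closure of a three-membered carbon ring stand in electronic energy, and how far apart in free energy?

The reactant of the first reaction, `[H]/[O+:6]=[C-:12]/[CH:3](O)N=C`, is an open chain. At one end stands O6, drawn with a positive formal charge, one hydrogen and a double bond to C12. C12 carries a negative formal charge and has two neighbours only, O6 and C3. C3 is a saturated carbon with four different partners: C12, a hydroxyl group, the nitrogen of a methylene imine group, and the hydrogen H3.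

H3 moves from C3 to the carbon next to it. C3-H3 breaks and C12-H3 forms. C12-O6 drops to a single bond, and C3-C12 rises to a double bond. The product `C=N/[C:3](O)=[CH:12]/[OH:6]` is drawn with no formal charges. O6 is now the oxygen of an ordinary hydroxyl group on C12, and C3 keeps its own hydroxyl group and its imine nitrogen. The carbon-carbon double bond of the product carries two hydroxyl groups, one on each carbon. The methylene imine group is drawn the same on both sides.

The bonds to hydrogen in this reactant can be counted off the drawing: one on O6, one in the hydroxyl group on C3, two in the methylene end of the imine, and the one from C3 to H3. There are five.

`CC(C)=[C:11]=[C:2](N)[C-:7]=[NH2+:8]` is the reactant of the second reaction. A carbon with two methyl groups is joined by a double bond to C11, and C11 by another double bond to C2; C11 is the middle atom of an allene unit. C2 bears an amino group and the carbon C7. C7 has a negative formal charge and a double bond to N8, and N8 holds two hydrogens and a positive formal charge.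

C11-C7 forms. Nothing breaks here. C7-N8 drops to a single bond, C7-C2 rises to a double bond, and C11-C2 drops to a single bond. The product `CC(C)=[C:11]1[C:7]([NH2:8])=[C:2]1N` is free of formal charges. It holds a ring of three carbon atoms. Inside the ring lies one double bond, and each of its two carbons bears an amino group; the third ring carbon keeps its double bond to the carbon with the two methyl groups, outside the ring.

The allene has six bonds to hydrogen in its two methyl groups, two in the amino group on C2 and two on N8. There are ten, and every one of them is drawn unchanged in the product.

Read off the drawings, the two reactants share a motif: a carbon with a negative formal charge, doubly bonded to a heteroatom that has a positive formal charge and hydrogen on it. In both, the charged carbon receives the new bond, its double bond to the heteroatom becomes single, its bond to the neighbouring carbon becomes double, and the charges vanish from the drawing. In each reaction three of the four named atoms form a ring at the transition state, and a bond that changes lies outside that ring.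

They part in several respects. The heteroatom is oxygen in one and nitrogen in the other. The partner that arrives at the charged carbon is a hydrogen in one and the middle carbon of an allene in the other. One product is an open chain, the other a ring. One molecule bears hydroxyl groups and an imine, the other amino and methyl groups.

On the count of molecules and the part of hydrogen, in the first reaction a hydrogen is among the atoms whose bonds form or break, in the second reaction none is; both start from one molecule and end as one.

All barriers here stand at ωB97M-V/def2-TZVP on geometries from B3LYP-D3(BJ)/def2-SVP in the gas phase; each barrier is counted from the minimum at the reactant end of the path. Temperature 298.15 K; zero-point and thermal terms from a frequency calculation at B3LYP-D3(BJ)/def2-SVP.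

The first reaction's barrier in kcal/mol: electronic energy 10.2; with zero-point energy 8.3; enthalpy 7.8; free energy (harmonic, 1 atm) 9.3; free energy (low modes after Grimme, 1 M) 8.8.

From electronic energy to free energy, the second reaction's barrier in kcal/mol reads 13.8 (electronic energy), 12.7 (zero-point energy added), 12.6 (enthalpy), 13.1 (free energy, harmonic, 1 atm), 12.9 (free energy, low modes after Grimme, 1 M).

A move of the standard state from 1 atm to 1 M changes neither free-energy barrier: one species goes in and one saddle point comes out in each reaction. Apart from the standard state, the last step moves the first reaction's barrier by about -0.5 and the second's by about -0.1 kcal/mol: the low modes' treatment after Grimme.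

Between the hydrogen shift and the ring closure, the first reaction's barrier less the second's is -3.6 kcal/mol in electronic energy and -4.1 kcal/mol in free energy (low modes after Grimme, 1 M): the gap moves by no more than 1.0 kcal/mol.

Hydrogen travels in one drawing and stays in place in the other; zero-point energy shifts the first reaction's barrier by -1.9 and the second reaction's by -1.1 kcal/mol; 0.8 kcal/mol lies between the two steps, and the lower one is the first reaction's.

Counted in the computed spectra, the first reaction has five modes above 2,500 cm-1 in the reactant and four at the saddle point; the second has ten and ten; in both the first count equals the number of bonds to hydrogen atoms.

C3-H3 is the bond to hydrogen that breaks, and C12-H3 the one that forms. In the calculation, the modes above 2,500 cm-1 move the first reaction's barrier by -4.2 and the second's by +0.3 kcal/mol: the first reaction's part is the lower by 4.5 kcal/mol; all other modes together move the first's by +2.3 and the second's by -1.4 kcal/mol.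

Put as a pair of shift and closure, as in 79 of 100 pairs of this kind, the reaction with a hydrogen among the atoms whose bonds form or break has the lower zero-point step.

The modes above 2,500 cm-1 are the stretches of the bonds to hydrogen; in the first reaction the hydrogen whose bond breaks has no such stretch at the saddle point, and that stretch's zero-point energy comes off the barrier.

Carbon-to-carbon hydrogen shifts within one molecule form a family of their own: -1.9 kcal/mol is the first reaction's zero-point step; the 830 reactions from one molecule, where a hydrogen goes from carbon to carbon, have a median of -3.7, with the first tenth at -5.2 and the last at -2.7 kcal/mol: it lies above the last.

Ring closures to three atoms, with every hydrogen left in place, make the other family: -1.1 kcal/mol is the second reaction's zero-point step; the 665 reactions from one molecule with no hydrogen among the atoms whose bonds form or break, whose changing bonds close a ring of three, have a median of -1.8, with the first tenth at -2.6 and the last at -1.0 kcal/mol: it lies between the two tenths.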